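The hydroxymethyl member: `Fc1ccc([C:4]#[N+:3][O-:6])cc1.OC[C:1]#[CH:2]>>OC[c:1]1[c:4](-c2ccc(F)cc2)[n:3][o:6][cH:2]1`. The trifluoromethyl member: `Fc1ccc([C:4]#[N+:3][O-:6])cc1.FC(F)(F)[C:1]#[CH:2]>>Fc1ccc(-[c:4]2[n:3][o:6][cH:2][c:1]2C(F)(F)F)cc1`.

The two reactions shown share their class: either one, taken from left to right as drawn, is a 1,3-dipolar cycloaddition of a nitrile oxide to an alkyne.

The hydroxymethyl member and the trifluoromethyl member start from the same nitrile oxide, `Fc1ccc([C:4]#[N+:3][O-:6])cc1`: a fluorophenyl ring on C4, C4 joined to N3 by a triple bond, a plus charge on N3 and a minus charge on O6. The other molecule on the left-hand side is an alkyne in each case, with a triple bond between C1 and C2 and a hydrogen on C2. The hydroxymethyl member uses `OC[C:1]#[CH:2]`, the trifluoromethyl member `FC(F)(F)[C:1]#[CH:2]`.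

On the right-hand side each member has a single molecule with a five-membered ring of C1, C4, N3, O6 and C2: `OC[c:1]1[c:4](-c2ccc(F)cc2)[n:3][o:6][cH:2]1` in the hydroxymethyl member, `Fc1ccc(-[c:4]2[n:3][o:6][cH:2][c:1]2C(F)(F)F)cc1` in the trifluoromethyl member. Two bonds are new on that side, C4-C1 and O6-C2, and they close the ring. C4-N3 is a triple bond on the left and a double bond on the right. C1-C2 is likewise triple on the left and double on the right. The charges on N3 and O6 are gone. No pair of atoms bonded on the left-hand side is parted on the right.

The one group that changes stands on C1: hydroxymethyl in one member, trifluoromethyl in the other. Its carbon is bonded directly to C1 on both sides, so it sits on an atom whose bonds change. On the right-hand side C1 is a ring atom bonded to C4 and C2, which places the group next to both of those atoms, with N3 and O6 opposite it in the ring.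

The four reaction energies are computed at B3LYP-D3(BJ)/def2-SVP for the gas phase; one definition serves both members: right-hand side less left-hand side, taken between the separate, relaxed molecules of the two sides; two reaction energies within 1.0 kcal/mol of each other are too close to call; otherwise the more negative one is named as the lower; reactants and products keep the structures optimised at B3LYP-D3(BJ)/def2-SVP, where their harmonic frequencies are computed as well; in the zero-point-corrected energy each molecule's electronic energy is raised by the zero-point energy of its harmonic vibrations.

For the reaction energy in electronic energy the calculation returns -83.4 kcal/mol for the hydroxymethyl member and -86.0 kcal/mol for the trifluoromethyl member; the two differ by 2.6 kcal/mol, with the trifluoromethyl member the lower.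

The hydroxymethyl member has a reaction energy of -78.2 kcal/mol in the zero-point-corrected energy, the trifluoromethyl member one of -81.3 kcal/mol; the two differ by 3.1 kcal/mol, with the trifluoromethyl member the lower.

Subtracting the hydroxymethyl member's reaction energy from the trifluoromethyl member's gives the energy of a formal exchange: the trifluoromethyl member's reaction forwards, the hydroxymethyl member's backwards.

As the kind of energy changes, the hydroxymethyl member's reaction energy shifts by +5.2 kcal/mol, the trifluoromethyl member's by +4.7 kcal/mol; with its sign, the difference is -2.6 kcal/mol before and -3.1 kcal/mol after the change, 0.5 kcal/mol apart.

In this class, where 245 pairs of 172 reactions are counted, a pair's difference changes by a median of 0.2 kcal/mol, against 4.8 kcal/mol for a reaction energy alone, both as sizes; in eight pairs out of ten the change is 0.4 kcal/mol or less; ranking is possible in electronic energy for 156 pairs: in the zero-point-corrected energy the ranking comes out the same in 152, opposite in none, too close to call in 4; this pair is one of the pairs counted for the class.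

In the case of one more pair from this class, estimate the difference in the zero-point-corrected energy by the one in electronic energy; eight times out of ten the two lie within 0.4 kcal/mol; the lower member stays the lower in 152 of 156 pairs that can be ranked; one reaction energy alone shifts by 4.8 kcal/mol in the median, at least double the 0.2 kcal/mol of a difference; the 0.4 kcal/mol reflects how the differences scatter, not how accurate the harmonic treatment is.

This pair: a change of 0.5 kcal/mol in the difference, outside the 0.4 kcal/mol that covers eight pairs in ten; and the trifluoromethyl member keeps the lower reaction energy from electronic energy to the zero-point-corrected energy.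

How often such an estimate holds was counted on some computed cases of the class; for further cases it may hold less often.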